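In `O=c1[nH]c([NH2:3])[cH:5]o1>>O=c1[nH]c([NH3+:3])[c-:5]o1`, N3-H5 has to form and C5-H5 has to break. In this step a hydrogen-nitrogen bond forms and a carbon-hydrogen bond breaks; the steps of its class, steps that start from one molecule, taken from two public data sets and computed anew, all share this pattern of bonds between the same elements. For the class it counts which bonds change and which of them share an atom, nothing else in the molecule; no member has more than 9 non-hydrogen atoms.

What is the reactant? It is a single neutral molecule built on a five-membered ring of one oxygen, one nitrogen and three carbons. The ring nitrogen bears a hydrogen. One ring carbon is a carbonyl carbon, with its oxygen outside the ring, and it stands between the ring oxygen and the ring nitrogen. A second ring carbon is bonded to the ring nitrogen and carries the amino group, whose nitrogen is N3. The third ring carbon is C5, bonded to the ring oxygen and to the carbon that carries N3.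

Where do the reacting atoms stand? N3 and C5 share no bond: one ring carbon lies between them. H5 is the one hydrogen on C5, and N3 bears two other hydrogens.

What is new in the product? N3 now bears three hydrogens, the former H5 among them, and a formal positive charge. C5 bears no hydrogen and a formal negative charge.

Measured from the minimum at the reactant end of the path, the two barriers share one level, B3LYP-D3(BJ)/def2-SVP in the gas phase, which also gave geometries and harmonic frequencies; in this class one molecule passes through the saddle point. At absolute zero the vibrations still hold energy, the zero-point energy; its change up to the saddle point corrects the electronic barrier. With zero-point energy the barrier of this step reads 79.0 kcal/mol, in electronic energy 81.8 kcal/mol: they differ by the correction, -2.8 kcal/mol. Four in five of 197 counted steps of the class show a correction from -4.3 kcal/mol to -3.2 kcal/mol, median -3.7 kcal/mol; this step's correction lies over that range. Taking 3.7 kcal/mol off the electronic barrier of each of these steps gave the one with zero-point energy to within 0.6 kcal/mol in at least four cases in five: the margin to keep. Here: 78.1 kcal/mol with the median correction, 79.0 kcal/mol by the calculation: 0.9 kcal/mol apart, outside the margin.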